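Question: how high is the barrier for the addition of `[CH2:1]=N` to `C=[C:2]=[N:5][C:8]#[C:9]C`, and how does the number depend on the level at which it is evaluated?

At the saddle point the reacting atoms form a ring of six: C1, H1, C2, N5, C8 and C9. The labelled reaction is `C=[C:2]=[N:5][C:8]#[C:9]C.N=[CH2:1]>>[H]/N=[CH:1]/[C:9](C)=[C:8]=[N:5][CH:2]=C`. Two bonds form and one breaks. C9-C1 forms, joining the carbon of `[CH2:1]=N` to the methyl-bearing end of the triple bond. C2-H1 forms, placing the hydrogen on the central carbon of the cumulated unit next to nitrogen. C1-H1 breaks, so C1 gives up one of its hydrogens in exchange for a carbon neighbour. Inside the chain of `C=[C:2]=[N:5][C:8]#[C:9]C` the multiple bonds are redrawn. C9-C8 drops to a double bond, N5-C8 rises to a double bond, and C2-N5 drops to a single bond. The product `[H]/N=[CH:1]/[C:9](C)=[C:8]=[N:5][CH:2]=C` is an open chain, with the imine unit now hanging on C9 and a vinyl group on N5.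

The open points are these. How high does the saddle point lie above the two separated molecules? What does each of the other levels give on the same optimised structures? What is the part of the dispersion term?

The convention comes before any energy: the level is B3LYP-D3(BJ)/def2-SVP in the gas phase and the energies are given in electronic energy, unless something else is named; a barrier is counted from the separated molecules.

For the barriers, the barrier in electronic energy above the separated molecules in the gas phase, always with the saddle point and the minima on both sides as optimised at B3LYP-D3(BJ)/def2-SVP, comes to 46.8 kcal/mol at B3LYP-D3(BJ)/def2-SVP, 53.1 kcal/mol at B3LYP/def2-SVP, 56.0 kcal/mol at M06-2X/def2-TZVP and 55.3 kcal/mol at ωB97M-V/def2-TZVP.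

The two entries sharing a basis set differ in one term only: at B3LYP-D3(BJ)/def2-SVP, in electronic energy, the D3(BJ) dispersion term lowers the barrier, counted from the separated molecules, by 6.3 kcal/mol.

Next come the shifts for the two levels with the triple-zeta basis, taken in the order given. Set against B3LYP-D3(BJ)/def2-SVP, M06-2X/def2-TZVP//B3LYP-D3(BJ)/def2-SVP raises the barrier, counted from the separated molecules, by 9.2 kcal/mol, both in electronic energy in the gas phase. Set against B3LYP-D3(BJ)/def2-SVP, ωB97M-V/def2-TZVP//B3LYP-D3(BJ)/def2-SVP raises the barrier, counted from the separated molecules, by 8.5 kcal/mol, both in electronic energy in the gas phase.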